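As drawn, the reactant `N/[C:9](O)=[CH:1]\C[CH:6]=[O:7]` is an open chain. C9 carries an amino group and a hydroxyl group and is joined to C1 by a double bond. C1 is linked through one methylene carbon to C6, the carbon of an aldehyde whose oxygen is O7. The product `N[C:9]1(O)[O:7][CH:6]2C[CH:1]21` holds two fused small rings. C6-C1 forms and closes a three-membered carbon ring across the methylene link. C9-O7 forms and closes a four-membered ring that contains the oxygen. C9-C1 drops to a single bond, and C6-O7 drops to a single bond. The four reacting atoms make up a ring of four atoms at the transition state.

What would one expect from these structures alone? The forecaster reasoned that the two heteroatom groups on C9 push electron density toward C1, so that C1 should act as the nucleophile toward the aldehyde carbon C6. It expected C6-C1 to change before C9-O7, with O7 expected to swing onto C9 only afterwards. The forecaster pictured positive character at C9 and negative character at O7 in between, and it expected the path to run in two stages through a single transition state. The forecaster thought that the product would lie well above the reactant, since two small rings should be costly and the conjugation of the double bond would be given up. The forecaster concluded that the transition state would be late. The forecaster held that the two small rings, the lost conjugation and a charge separation left unsupported by any medium should combine into a high barrier.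

Two conventions are needed for following the path. For the energies, energies are given in electronic energy at B3LYP-D3(BJ)/def2-SVP in the gas phase, unless something else is named, and a barrier is counted from the minimum at the reactant end of the path. For the bonds, by bond order is meant the Wiberg bond order in the IAO basis, by charge the IAO charge.

The place to look at is the top of the path, where the two new contacts can be set side by side. The calculation gives that at 54% of the stretch of the path in which the bonds change the electronic energy at B3LYP-D3(BJ)/def2-SVP in the gas phase is 55.1 kcal/mol above the minimum at the reactant end of the path, with C6-C1 at 1.63 Å (bond order 0.72), C9-O7 at 2.19 Å (0.19). This is the saddle point itself, and the calculation gives a barrier of 55.1 kcal/mol in electronic energy above the minimum at the reactant end of the path at B3LYP-D3(BJ)/def2-SVP in the gas phase. On the same geometries the second method yields a barrier of 52.1 kcal/mol in electronic energy above the minimum at the reactant end of the path at ωB97M-V/def2-TZVP//B3LYP-D3(BJ)/def2-SVP in the gas phase. On the height of the climb, the blind forecast of 40.0 kcal/mol for the barrier in electronic energy above the minimum at the reactant end of the path at B3LYP-D3(BJ)/def2-SVP in the gas phase came out 15.1 kcal/mol too low. On where the saddle point lies, the blind forecast that the transition state would be late does not hold: judged by how far the bond changes have come, the transition state is central.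

How do the two new bonds compare at that point? In the calculation, C6-C1 is further along than C9-O7 at the transition state. Each bond also has its own midpoint on the path: C6-C1 is half changed at 42% of the stretch of the path in which the bonds change, and C9-O7 is half changed at 69% of that stretch. On the sequence, the blind forecast that C6-C1 would change before C9-O7 along the path has the numbers leaning in its favour: they put C6-C1 ahead, though not by enough on every measure for a firm call. On the form of the path, the forecast that the path would run in two stages does not hold: along the path the bonds change in one stage.

What remains is the product end of the stretch, where the closure of the ring that contains the oxygen is the thing to inspect. According to the calculation, at 97% of the stretch of the path in which the bonds change the electronic energy at B3LYP-D3(BJ)/def2-SVP in the gas phase is 37.4 kcal/mol above the minimum at the reactant end of the path, with C6-C1 at 1.50 Å (bond order 0.95), C9-O7 at 1.65 Å (0.73).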